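`C[C:6]1=[N+:8]([O-:3])CCC1.CO/[CH:7]=[CH:1]/C>>CO[C@@H:7]1[C@@:6]2(C)CCC[N:8]2[O:3][C@H:1]1C`

`C[C:6]1=[N+:8]([O-:3])CCC1.C/[CH:1]=[CH:7]/CO>>C[C@:6]12CCC[N:8]1[O:3][C@@H:1](C)[C@@H:7]2CO`

Taken from left to right as drawn, each of the two reactions is a 1,3-dipolar cycloaddition of a nitrone to an alkene.

Same in both: the left-hand side holds one nitrone, a five-membered ring of C6, N8 and three methylene carbons, with a methyl group on C6 and a C6-N8 double bond. O3 sits on N8; N8 carries the positive charge and O3 the negative one. The second molecule on the left is an alkene with a C7-C1 double bond and a methyl group on C1. The right-hand side of each reaction is a single molecule: two five-membered rings sharing the C6-N8 bond. The new ring holds C6, C7, C1, O3 and N8. Two bonds stand there that the left-hand side lacks: C6-C7 forms and O3-C1 forms. C6-N8 drops to a single bond, C7-C1 drops to a single bond, and the charges on N8 and O3 are gone.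

The changed group sits on C7, an atom whose bonds change, and it sits there on both sides. In the methoxy member, C7 carries the methoxy group, bonded through its oxygen. In the hydroxymethyl member, C7 carries the hydroxymethyl group, bonded through its methylene carbon, with the hydroxyl oxygen one atom off C7.

A reaction energy is, for both members, the difference between the separate, relaxed molecules of the two sides, left-hand side subtracted from right-hand side; only the level changes; the reaction energies stay electronic and in the gas phase; the same structures, those optimised at B3LYP-D3(BJ)/def2-SVP, are used at both levels; two reaction energies within 1.0 kcal/mol of each other are too close to call; otherwise the more negative one is named as the lower.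

At B3LYP-D3(BJ)/def2-SVP the methoxy member shows a reaction energy of -21.2 kcal/mol, the hydroxymethyl member one of -28.0 kcal/mol; the two differ by 6.8 kcal/mol, with the hydroxymethyl member the lower.

The methoxy member has a reaction energy of -26.9 kcal/mol at ωB97M-V/def2-TZVP, the hydroxymethyl member one of -32.8 kcal/mol, so that the hydroxymethyl member lies 5.9 kcal/mol lower.

Subtracting the methoxy member's reaction energy from the hydroxymethyl member's gives the energy of a formal exchange: the hydroxymethyl member's reaction forwards, the methoxy member's backwards.

The step from B3LYP-D3(BJ)/def2-SVP to ωB97M-V/def2-TZVP changes the reaction energy of the methoxy member by -5.7 kcal/mol and that of the hydroxymethyl member by -4.8 kcal/mol; the difference reads -6.8 kcal/mol at B3LYP-D3(BJ)/def2-SVP and -5.9 kcal/mol at ωB97M-V/def2-TZVP and so changes by 0.9 kcal/mol.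

The count for this class covers 534 pairs built from 643 reactions: a reaction energy shifts by 3.7 kcal/mol in the median, a difference by 0.8 kcal/mol (sizes only); eight in ten differences change by 1.6 kcal/mol at most; a lower member can be named at B3LYP-D3(BJ)/def2-SVP in 385 pairs: at ωB97M-V/def2-TZVP the same member is lower in 341, the other in 1, and the call is too close in 43; this pair was itself counted for the class.

For a pair of the class that was not counted, carry the difference at B3LYP-D3(BJ)/def2-SVP over unchanged; eight times out of ten the difference at ωB97M-V/def2-TZVP lies within 1.6 kcal/mol of that; the ranking is kept in 341 of 385 ranked pairs; single reaction energies are shifted at least twice as much, 3.7 kcal/mol against 0.8 kcal/mol in the median; what is measured is the change of level, not the error of either level.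

In this pair the difference changes by 0.9 kcal/mol, within the rule's 1.6 kcal/mol; the hydroxymethyl member stays the lower member, at B3LYP-D3(BJ)/def2-SVP and at ωB97M-V/def2-TZVP.

How often such an estimate holds was counted on some computed cases of the class; for further cases it may hold less often.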